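`C[C:2](=O)[O:4]/[C:1](C)=[C:7](/C(F)(F)F)[C:9](C(F)(F)F)=[O:5]`

One bond to be made, O5-C2, and one to be broken, O4-C2, define this step: `C[C:2](=O)[O:4]/[C:1](C)=[C:7](/C(F)(F)F)[C:9](C(F)(F)F)=[O:5]>>C[C:2](=O)[O:5]/[C:9](C(F)(F)F)=[C:7](/C(F)(F)F)[C:1](C)=[O:4]`. As drawn, from left to right, this step is a 1,5-shift of an acyl group between the two oxygens of an enol ester of a 1,3-dicarbonyl compound.

In the reactant, the acetyl carbon C2 bears a methyl group and a carbonyl oxygen, and its remaining bond runs to O4. O4 is bonded to C1, an alkene carbon that also bears a methyl group and is doubly bonded to C7. C7 carries a trifluoromethyl group and a single bond to C9, which carries another trifluoromethyl group and is doubly bonded to O5. As drawn, O4 and C9 stand on the same side of the C7-C1 double bond. The reacting atoms form an open chain from O4 through C1, C7 and C9 to O5, with C2 attached at O4.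

O5-C2 forms at the carbonyl oxygen of the reactant, and O4-C2 breaks. Along the chain, C1-O4 rises to a double bond, C7-C1 drops to a single bond, C9-C7 rises to a double bond and O5-C9 drops to a single bond. The product carries the acetyl group on O5, with C9 as an alkene carbon bearing that oxygen and its trifluoromethyl group, and C1 as a ketone carbon bearing O4 and its methyl group. O5 and C1 stand on the same side of the new C9-C7 double bond.

Both barriers are electronic energies in the gas phase, counted from the reactant at its lowest located minimum, on geometries from B3LYP-D3(BJ)/def2-SVP. From B3LYP-D3(BJ)/def2-SVP to ωB97M-V/def2-TZVP this step's barrier goes from 11.4 kcal/mol to 13.9 kcal/mol: by +2.5 kcal/mol. Eight of ten of the 160 steps of its class computed alike show a move between +1.0 kcal/mol and +2.9 kcal/mol, with a median of +1.8 kcal/mol: this step lies inside that span. For a next step of this class computed alike: add the class's median to the barrier at B3LYP-D3(BJ)/def2-SVP and allow for 1.1 kcal/mol: so near the sum came to the barrier at ωB97M-V/def2-TZVP in eight of ten or more of these steps. For this step too the sum came within the allowance: 13.2 kcal/mol, 0.7 kcal/mol from its barrier at ωB97M-V/def2-TZVP.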